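`CCO/[CH:3]=[CH:9]/[CH2:5][B:7](F)F`

In the reactant, the boron atom B7 carries two fluorine atoms and sits on a methylene end, C5; C5 is joined to C9, and C9 is double-bonded to C3, the carbon that bears the ethoxy group through its oxygen. The step as drawn is `CCO/[CH:3]=[CH:9]/[CH2:5][B:7](F)F>>CCO[C@@H:3]([CH:9]=[CH2:5])[B:7](F)F`. On the right-hand side, C3 holds the ethoxy group, B7, a hydrogen and C9, four different substituents, and C9 and C5 make up a terminal vinyl group. The drawing therefore requires four changes. B7-C3 forms and B7-C5 breaks. C5-C9 rises to a double bond and C9-C3 drops to a single bond. The two fluorine atoms remain on boron throughout, and the ethoxy group remains on C3.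

The step drawn here, read from left to right, is a 1,3-borotropic shift of an allylboron compound.

The saddle point and the minima on both sides were optimised at B3LYP-D3(BJ)/def2-SVP. The levels ωB97X-D/6-311+G(d,p) and ωB97X-D/def2-SVP enter as single points on those geometries. This discussion concerns this one saddle point and these three levels. How high is the barrier that carries boron from C5 to C3 at each of them? And how far do the values differ from level to level? Energies are given in electronic energy at B3LYP-D3(BJ)/def2-SVP in the gas phase and a barrier is counted from the reactant at its lowest located minimum, unless something else is named. For the geometry's own level, the calculation gives a 36.9 kcal/mol barrier in electronic energy above the reactant at its lowest located minimum at B3LYP-D3(BJ)/def2-SVP in the gas phase. The first single point yields a 37.4 kcal/mol barrier in electronic energy above the reactant at its lowest located minimum at ωB97X-D/6-311+G(d,p)//B3LYP-D3(BJ)/def2-SVP in the gas phase. The second yields a 35.5 kcal/mol barrier in electronic energy above the reactant at its lowest located minimum at ωB97X-D/def2-SVP//B3LYP-D3(BJ)/def2-SVP in the gas phase.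

What, then, of the two end points of the step? The geometry's own level returns a 9.8 kcal/mol reaction energy in electronic energy between the reactant and the product, each at its lowest located minimum at B3LYP-D3(BJ)/def2-SVP in the gas phase. The first single point comes to a 10.8 kcal/mol reaction energy in electronic energy between the reactant and the product, each at its lowest located minimum at ωB97X-D/6-311+G(d,p)//B3LYP-D3(BJ)/def2-SVP in the gas phase. The second comes to a 10.5 kcal/mol reaction energy in electronic energy between the reactant and the product, each at its lowest located minimum at ωB97X-D/def2-SVP//B3LYP-D3(BJ)/def2-SVP in the gas phase.

The barriers can now be set against the geometry's own level, one single point at a time. From B3LYP-D3(BJ)/def2-SVP to ωB97X-D/6-311+G(d,p)//B3LYP-D3(BJ)/def2-SVP the barrier, counted from the reactant at its lowest located minimum, moves by 0.5 kcal/mol: the two values count as about the same; both barriers are in electronic energy in the gas phase. For the second single point, from B3LYP-D3(BJ)/def2-SVP to ωB97X-D/def2-SVP//B3LYP-D3(BJ)/def2-SVP the barrier, counted from the reactant at its lowest located minimum, falls by 1.4 kcal/mol; both barriers are in electronic energy in the gas phase.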